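`CC(=O)[C:8](C)=[N+:4]=[N-:6].C[CH:9]=[S:1]`

The bonds change in a ring of five atoms, C8, N4, N6, C9 and S1, in the step `CC(=O)[C:8](C)=[N+:4]=[N-:6].C[CH:9]=[S:1]>>CC(=O)[C@:8]1(C)[N:4]=[N:6][C@@H:9](C)[S:1]1`. C8 carries a methyl group and a carbonyl group, and N4 and N6 stand in a line behind it. C9 carries a methyl group and a hydrogen, and it is double-bonded to S1. C8-S1 forms and N6-C9 forms, so two new bonds close the ring. C8-N4 drops to a single bond, and S1-C9 drops to a single bond. At the transition state the non-reacting carbonyl group on C8 is s-cis, with its oxygen on the same side of its bond to C8 as the double bond C8-N4. The step drawn here, read from left to right, is a 1,3-dipolar cycloaddition of a diazo compound to a thiocarbonyl group.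

How high is the saddle point of this step, and does the phrase "the barrier" name one number or several? To begin with a fixed convention, unless the sentence names something else, read every energy as electronic energy at ωB97M-V/def2-TZVP on geometries from B3LYP-D3(BJ)/def2-SVP in the gas phase and every barrier as measured from the separated molecules. On that convention the step has a barrier of 6.0 kcal/mol at ωB97M-V/def2-TZVP//B3LYP-D3(BJ)/def2-SVP in the gas phase, in electronic energy, above the separated molecules.

What happens to this number when the vibrations enter? With the zero-point term the step has a barrier of 7.5 kcal/mol at ωB97M-V/def2-TZVP//B3LYP-D3(BJ)/def2-SVP in the gas phase, in electronic energy with zero-point energy, above the separated molecules. The next kind of energy brings a barrier of 6.8 kcal/mol at ωB97M-V/def2-TZVP//B3LYP-D3(BJ)/def2-SVP in the gas phase, in enthalpy, above the separated molecules. The harmonic free energy then gives a barrier of 20.7 kcal/mol at ωB97M-V/def2-TZVP//B3LYP-D3(BJ)/def2-SVP in the gas phase, in free energy (harmonic, 1 atm), above the separated molecules.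

Does the handling of soft vibrations matter? The treatment after Grimme gives each vibration an entropy between that of a harmonic oscillator and that of a free rotor, closer to the rotor the softer the vibration, while zero-point energy and enthalpy stay harmonic. Handled that way, the step has a barrier of 20.9 kcal/mol at ωB97M-V/def2-TZVP//B3LYP-D3(BJ)/def2-SVP in the gas phase, in free energy (low modes after Grimme, 1 atm), above the separated molecules.

And the standard state? The harmonic treatment now gives a barrier of 18.8 kcal/mol at ωB97M-V/def2-TZVP//B3LYP-D3(BJ)/def2-SVP in the gas phase, in free energy (harmonic, 1 M), above the separated molecules. The treatment after Grimme gives a barrier of 19.0 kcal/mol at ωB97M-V/def2-TZVP//B3LYP-D3(BJ)/def2-SVP in the gas phase, in free energy (low modes after Grimme, 1 M), above the separated molecules.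

From where is the climb counted? Up to here the zero has been the two separated molecules, yet the partners also form a complex at the reactant end of the path. From that complex the step has a barrier of 11.8 kcal/mol at ωB97M-V/def2-TZVP//B3LYP-D3(BJ)/def2-SVP in the gas phase, in electronic energy, above the complex of the two partners. The same zero carries a barrier of 14.5 kcal/mol at ωB97M-V/def2-TZVP//B3LYP-D3(BJ)/def2-SVP in the gas phase, in free energy (low modes after Grimme, 1 atm), above the complex of the two partners. Counted from the complex of the two partners the barrier in electronic energy at B3LYP-D3(BJ)/def2-SVP in the gas phase is 7.2 kcal/mol higher than counted from the separated molecules. One caution: in a basis of this size each partner borrows the other's basis functions once the two are close, which lowers the complex and the transition state by a few kcal/mol against the separated molecules (basis-set superposition).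

Where does the step lead? The drawn product is a five-membered ring holding two nitrogens and one sulfur.

The step has a reaction energy of -24.6 kcal/mol at ωB97M-V/def2-TZVP//B3LYP-D3(BJ)/def2-SVP in the gas phase, in electronic energy, between the minima at the two ends of the path.

The step shows a reaction energy of -16.2 kcal/mol at B3LYP-D3(BJ)/def2-SVP in the gas phase, in electronic energy, between the minima at the two ends of the path.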